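`C=C(N)[N:4](N)[CH:9](C)[NH2:6]`

A: Take the bonds by their labels. C9-H9 breaks, C9-N6 breaks, and N6-H9 forms. The starting molecule is `C=C(N)[N:4](N)[CH:9](C)[NH2:6]`, and both H9 and the amino nitrogen N6 sit on the same carbon, C9.

B: So hydrogen and amine leave from one and the same atom. What remains of C9?

A: The drawn products are `C=C(N)/[N+:4](N)=[C-:9]/C` and `[NH3:6]`. H9 and N6 depart joined as ammonia. C9 keeps its methyl group and its link to N4. In the drawing C9 carries a formal negative charge and N4 a formal positive one, and C9-N4 rises to a double bond.

B: And the arrangement of the reacting atoms at the saddle point?

A: H9, C9 and N6 make a three-membered ring there. N4 stands outside that ring, and so does the C9-N4 bond.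

B: N4 also holds an amino group and the vinyl carbon that bears another amino group. Do those take part?

A: They appear unchanged on both sides of the equation.

B: Then the questions. How high is the barrier for this step? How much does the number depend on the level at which it is evaluated? And where do the geometries come from?

A: The saddle point and the minima on both sides of it were optimised at B3LYP-D3(BJ)/def2-SVP in the gas phase. All other levels are single points on those structures. One convention, to keep things short: unless something else is named, an energy here is an electronic energy at B3LYP-D3(BJ)/def2-SVP in the gas phase, and a barrier is counted from the minimum at the reactant end of the path.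

B: Good. Barriers then, level by level.

A: In the calculation, with the saddle point and the minima on both sides kept as optimised at B3LYP-D3(BJ)/def2-SVP, the barrier in electronic energy above the minimum at the reactant end of the path in the gas phase comes to 68.8 kcal/mol at B3LYP-D3(BJ)/def2-SVP, 68.5 kcal/mol at B3LYP/def2-SVP, 75.9 kcal/mol at M06-2X/def2-TZVP and 74.3 kcal/mol at ωB97M-V/def2-TZVP.

B: What about the energy of the step from end to end, beginning with the geometry's own level?

A: For that the result is a reaction energy of 39.7 kcal/mol in electronic energy between the minima at the two ends of the path at B3LYP-D3(BJ)/def2-SVP in the gas phase. Next in the list stands a reaction energy of 38.2 kcal/mol in electronic energy between the minima at the two ends of the path at B3LYP/def2-SVP//B3LYP-D3(BJ)/def2-SVP in the gas phase.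

B: And the two levels with the other basis set?

A: One yields a reaction energy of 42.1 kcal/mol in electronic energy between the minima at the two ends of the path at M06-2X/def2-TZVP//B3LYP-D3(BJ)/def2-SVP in the gas phase. The other yields a reaction energy of 40.2 kcal/mol in electronic energy between the minima at the two ends of the path at ωB97M-V/def2-TZVP//B3LYP-D3(BJ)/def2-SVP in the gas phase.

B: Now the shifts in the barrier against the geometry's own level, same order.

A: To begin, going from B3LYP-D3(BJ)/def2-SVP to B3LYP/def2-SVP//B3LYP-D3(BJ)/def2-SVP, in electronic energy in the gas phase, moves the barrier, counted from the minimum at the reactant end of the path, by 0.2 kcal/mol, which counts as about the same.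

B: Then?

A: Next, going from B3LYP-D3(BJ)/def2-SVP to M06-2X/def2-TZVP//B3LYP-D3(BJ)/def2-SVP, in electronic energy in the gas phase, raises the barrier, counted from the minimum at the reactant end of the path, by 7.1 kcal/mol.

B: And the remaining one?

A: Finally, going from B3LYP-D3(BJ)/def2-SVP to ωB97M-V/def2-TZVP//B3LYP-D3(BJ)/def2-SVP, in electronic energy in the gas phase, raises the barrier, counted from the minimum at the reactant end of the path, by 5.5 kcal/mol.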